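Start with the drawing and with the groups around the reacting atoms: `CC(=O)[C:3]([CH-:6][N+:8](C)=[CH2:2])=[C:7](C)[CH3:5]>>CC(=O)/[C:3](=[CH:6]/[N:8](C)[CH3:2])[C:7](C)=[CH2:5]`. The step drawn here, read from left to right, is a [1,6] shift of hydrogen from a methyl group, cis to the dipole on the far carbon of the vinyl group, to the methylene end of a vinyl azomethine ylide, giving an N-methyl-1-aminodiene. What do you find at the hydrogen's starting point? C5 is a methyl carbon holding H5, and it stands on C7, which bears a second methyl group. C7 is double-bonded to C3, and C3 carries an acetyl group and C6. What lies at the other end? C6 bears one hydrogen and the formal negative charge. Its neighbour N8 bears the formal positive charge and a methyl group, and it is double-bonded to C2, the methylene end of the ylide. Which bonds change? The H5-C5 bond breaks and the H5-C2 bond forms. C5-C7 rises to a double bond, and C7-C3 drops to a single bond. C3-C6 rises to a double bond, and N8-C2 drops to a single bond. And what is new in the product? You now have C2 as a methyl group on N8 and C5 as a methylene end on C7, and N8 and C6 bear no formal charge.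

The class here is one where one molecule passes through the saddle point; the barriers stand above the reactant at its lowest located minimum, and B3LYP-D3(BJ)/def2-SVP, gas phase, supplied energies, geometries and harmonic frequencies. Vibrations keep half a quantum each even at absolute zero: the zero-point energy; its change on the way to the saddle point goes into the barrier. The correction of -1.1 kcal/mol carries this step's electronic barrier, 2.8 kcal/mol, to the barrier with zero-point energy, 1.7 kcal/mol. In the 127 steps counted for this class the median correction is -1.6 kcal/mol, four in five from -2.1 kcal/mol to -1.2 kcal/mol; this step's correction lies over that range. The class's lesson for a further step: electronic barrier less 1.6 kcal/mol for the barrier with zero-point energy; a margin of 0.5 kcal/mol covered at least four in five counted steps. Checked on this step itself: 1.2 kcal/mol from the rule, 1.7 kcal/mol from the calculation, a distance of 0.5 kcal/mol, inside the margin; the margin is the greater distance from the median to an end of the range, so a step past the end nearer the median may still fall inside it.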